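Student: In the drawing, of the bonds that form or break, which has come furthest at the transition state: is it the bond between the two oxygen atoms of the peracid group?

Tutor: The reaction as drawn is `FC(F)(F)[CH:8]=[CH2:10].C[C:2](=[O:5])[O:9][OH:6]>>FC(F)(F)[C@@H:8]1[CH2:10][O:6]1.C[C:2]([OH:5])=[O:9]`. An alkene with a trifluoromethyl group meets a peracid; an epoxide and a carboxylic acid leave. C10-O6, C8-O6 and H6-O5 form; O6-H6 and O6-O9 break. Partner A is `[CH2:10]=[CH:8]C(F)(F)F`, which bears C8 and C10, and partner B is `C[C:2](=[O:5])[O:9][OH:6]`, which bears H6, C2, O5, O6 and O9. In the calculation, at either end of the path the molecules lie side by side in one complex.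

Reactant end of the path, transition state, product end: in that order, the Wiberg orders (IAO basis, at B3LYP-D3(BJ)/def2-SVP) of the bonds that change: C10-O6 0.00, 0.39, 0.93; C8-O6 0.00, 0.35, 0.93; H6-O5 0.07, 0.22, 0.74; O6-H6 0.77, 0.65, 0.11; O6-O9 0.97, 0.50, 0.00; O9-C2 1.10, 1.35, 1.73; C10-C8 1.96, 1.48, 1.00; C2-O5 1.75, 1.54, 1.15.

O6-O9 is the peroxide link of the peracid group, and O6-H6 is the bond from the outer oxygen to its hydrogen: of the bonds that form or break, O6-O9, which breaks, has come furthest at the transition state, 49% of its change in bond order, and O6-H6, which breaks, least, 19%. The peroxide link and the hydrogen both belong to the peracid, the double bond C10-C8 to the alkene, and to reach its shape at the transition state partner B needs 30.5 kcal/mol of electronic energy and partner A 1.8 kcal/mol at B3LYP-D3(BJ)/def2-SVP in the gas phase: the larger part of the distortion is partner B's. Between the alkene carbons and the peracid group the optimised structure has an electronic interaction energy of -14.1 kcal/mol between the two distorted partners at the transition state at B3LYP-D3(BJ)/def2-SVP in the gas phase.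

Again reactant end, transition state, product end of the path: the named atoms' IAO charges, at B3LYP-D3(BJ)/def2-SVP, in e: C10 -0.25, -0.15, -0.06; C8 -0.18, -0.10, 0.02; O6 -0.33, -0.34, -0.37; H6 0.35, 0.34, 0.34; O9 -0.16, -0.34, -0.50; C2 0.52, 0.52, 0.53; O5 -0.45, -0.51, -0.48.

O9 is the inner oxygen of the peroxide link, joined to the carbonyl carbon C2 on one side and to O6 on the other; on the way to the transition state O9 has become more negative by 0.18 e: the largest such shift among the named atoms. Of the whole shift in charge on the named atoms about half lies before the transition state. Reactant end of the path, transition state, product end: in that order, the sum of the Wiberg orders of the changing bonds that end at one atom: O9 (O6-O9 and O9-C2): 2.07, 1.85, 1.73, the transition state's neither the lowest nor the highest of the three by as much as 0.10.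

For the passage of O6 from the peracid group to the two alkene carbons the computed result is a 29.4 kcal/mol barrier in electronic energy above the separated molecules at ωB97M-V/def2-TZVP//B3LYP-D3(BJ)/def2-SVP in the gas phase.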